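Let us put the step on the board: `O=C(c1ccc(cc1)C(N(C[CH:7]=[CH2:9])c1cc2[C@H]3CC[C@@H](c2c[c:5]1)CC3)=O)O>>c1c2[C@H]3CC[C@@H](c2cc2N(C[CH:7][CH2:9][c:5]21)C(c1ccc(C(O)=O)cc1)=O)CC3`. We begin with the left side and with what sits around the reacting atoms. C5 is a ring carbon of the arene, and it carries the unpaired electron. One ring neighbour of C5 bears the nitrogen. That nitrogen holds two groups: the allyl group, and a benzoyl group with a carboxylic acid at its para position. The same arene is also fused to a bridged bicyclic carbon unit. In the allyl group, C7 is the inner alkene carbon, bonded to the methylene on nitrogen, and C9 is the terminal methylene.

In kind, the step is a six-membered ring closure by an aryl radical onto an allyl group.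

Now we look at the right side. C9-C5 is the new bond, C9-C7 falls to a single bond, and the unpaired electron sits on C7. One bond forms and none breaks as drawn.

So we have two questions for the transition state. How far apart are C9 and C5 there, and how long is C9-C7? We find C9-C5 measuring 2.35 Å in the transition state, next to C9-C7 measuring 1.34 Å at the transition state. The two outer pictures give a C9-C7 length of 1.32 Å at the start of the path and C9-C7 measuring 1.49 Å in the path's last minimum. The closed ring has a C9-C5 length of 1.51 Å in the path's last minimum.

What remains is the energy: how large is the barrier, and where does the step finish? The source of structures and energies is OrbMol v2 (a neural network potential). For the energies, the measure is gas-phase electronic energy, from the minimum at the start of the path. The calculation returns a barrier of 4.9 kcal/mol. For the step as a whole, we have a -39.7 kcal/mol reaction energy from start to end of the path. The path was traced from a single initial conformer. The potential imitates ωB97M-V with def2-TZVPD.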